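The ring in which the bonds change at the saddle point of `CO[c:6]1[cH:1][cH:4]o[cH:2]1.c1coc(C[CH:5]=[O:3])c1>>CO[C:6]1=[CH:1][C@H:4]2O[C@@H:2]1[O:3][C@@H:5]2Cc1ccco1` has six atoms: C4, C1, C6, C2, O3 and C5. This saddle point is exo. As drawn, from left to right, this step is a hetero-Diels-Alder reaction of a diene with a heterodienophile.

The five-membered ring of `CO[c:6]1[cH:1][cH:4]o[cH:2]1` holds one oxygen, bonded to C4 and to C2, and C6 carries the methoxy group. In `[O:3]=[CH:5]Cc1ccco1`, C5 is the aldehyde carbon and O3 is its oxygen, and a methylene group links C5 to a furan ring. Reading across the arrow, two bonds form: C4-C5 and C2-O3. C5-O3 drops to a single bond. In the old ring, C4-C1 and C6-C2 each drop to a single bond, and C1-C6 rises to a double bond. The methoxy group stays on C6 in `COC1=C[C@H]2O[C@@H]1O[C@@H]2Cc1ccco1`, and the furan ring on the methylene group stands unchanged.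

The saddle point and the minima on both sides were optimised at B3LYP-D3(BJ)/def2-SVP in the gas phase. Each other level discussed here is a single point on those structures. Two questions are open. How high is the barrier at the level of the optimisation, and what is the reaction energy there? And what does each other level assign to these two quantities?

Unless something else is named, an energy here is an electronic energy at B3LYP-D3(BJ)/def2-SVP in the gas phase and a barrier is counted from the separated molecules. For the passage to this saddle point, the calculation gives a 21.4 kcal/mol barrier at B3LYP-D3(BJ)/def2-SVP in the gas phase, in electronic energy, above the separated molecules. The step as a whole comes out with a -1.6 kcal/mol reaction energy at B3LYP-D3(BJ)/def2-SVP in the gas phase, in electronic energy, between the separate, relaxed molecules of the two sides.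

Take the functionals in turn, on the basis set of the optimisation. Next comes B3LYP/def2-SVP. What does its single point assign to the barrier? The answer is a 28.2 kcal/mol barrier at B3LYP/def2-SVP//B3LYP-D3(BJ)/def2-SVP in the gas phase, in electronic energy, above the separated molecules. Set against the optimisation's own level, with B3LYP-D3(BJ)/def2-SVP as the reference, B3LYP/def2-SVP//B3LYP-D3(BJ)/def2-SVP gives a barrier, counted from the separated molecules, that is 6.8 kcal/mol higher, in electronic energy in the gas phase. For the step as a whole, the same single point yields a 4.6 kcal/mol reaction energy at B3LYP/def2-SVP//B3LYP-D3(BJ)/def2-SVP in the gas phase, in electronic energy, between the separate, relaxed molecules of the two sides.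

Another functional on that basis set is ωB97X-D/def2-SVP. Its single point returns a 22.6 kcal/mol barrier at ωB97X-D/def2-SVP//B3LYP-D3(BJ)/def2-SVP in the gas phase, in electronic energy, above the separated molecules. Here, with B3LYP-D3(BJ)/def2-SVP as the reference, ωB97X-D/def2-SVP//B3LYP-D3(BJ)/def2-SVP gives a barrier, counted from the separated molecules, that is 1.2 kcal/mol higher, in electronic energy in the gas phase. The reaction energy in this case is a -6.0 kcal/mol reaction energy at ωB97X-D/def2-SVP//B3LYP-D3(BJ)/def2-SVP in the gas phase, in electronic energy, between the separate, relaxed molecules of the two sides.

One question remains: what happens to these numbers when the functional of the optimisation stays and the basis set is exchanged? That level is B3LYP-D3(BJ)/def2-TZVP. Its single point returns a 24.0 kcal/mol barrier at B3LYP-D3(BJ)/def2-TZVP//B3LYP-D3(BJ)/def2-SVP in the gas phase, in electronic energy, above the separated molecules, and for the step as a whole it yields a 2.2 kcal/mol reaction energy at B3LYP-D3(BJ)/def2-TZVP//B3LYP-D3(BJ)/def2-SVP in the gas phase, in electronic energy, between the separate, relaxed molecules of the two sides. Against the reference, with B3LYP-D3(BJ)/def2-SVP as the reference, B3LYP-D3(BJ)/def2-TZVP//B3LYP-D3(BJ)/def2-SVP gives a barrier, counted from the separated molecules, that is 2.6 kcal/mol higher, in electronic energy in the gas phase. Outside that comparison, ωB97M-V/def2-TZVP, which benchmarks usually find more accurate, gives this step a barrier of 22.7 kcal/mol and a reaction energy of -6.3 kcal/mol on the same geometries. In electronic energy the step is therefore downhill, not uphill.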